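`C/[C:7](C[C:5](O)=[O:4])=[CH:9]/N`

The bonds change in a ring of four reacting atoms at the saddle point: C5, O4, C9 and C7. In the reactant `C/[C:7](C[C:5](O)=[O:4])=[CH:9]/N` C7 and C9 are the two carbons of an alkene; C7 carries a methyl group and a methylene group, and C9 carries an amino group. The methylene group links C7 to the carboxyl carbon C5, whose carbonyl oxygen is O4. In the product `C[C@@:7]12C[C@:5]1(O)[O:4][C@@H:9]2N` two bonds have been added across these four atoms. C5-C7 forms, and with the methylene carbon it closes a three-membered carbocycle. C9-O4 forms, and a four-membered cyclic ether results that contains C5-C7 as the edge it has in common with the carbocycle. C7-C9 drops to a single bond, and C5-O4 drops to a single bond, so the carbonyl oxygen becomes the ring oxygen while the hydroxyl group stays on C5. The whole change is written as `C/[C:7](C[C:5](O)=[O:4])=[CH:9]/N>>C[C@@:7]12C[C@:5]1(O)[O:4][C@@H:9]2N`.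

The structures pose two questions. How high does the saddle point of this ring closure lie above the open-chain acid? How does that height depend on the level at which the energy is evaluated? An answer needs a convention for the energies: the level is B3LYP-D3(BJ)/def2-SVP in the gas phase and the energies are given in electronic energy, unless something else is named; a barrier is counted from the minimum at the reactant end of the path. The geometries of the saddle point and of the two minima were optimised at that level, and every other level is a single point on them. For the climb out of the reactant minimum the calculation gives a 71.0 kcal/mol barrier in electronic energy above the minimum at the reactant end of the path at B3LYP-D3(BJ)/def2-SVP in the gas phase. The bicyclic product is reached with a reaction energy of 51.9 kcal/mol in electronic energy between the minima at the two ends of the path at B3LYP-D3(BJ)/def2-SVP in the gas phase.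

The next level yields a 70.6 kcal/mol barrier in electronic energy above the minimum at the reactant end of the path at M06-2X/def2-TZVP//B3LYP-D3(BJ)/def2-SVP in the gas phase. As for the shift, going from B3LYP-D3(BJ)/def2-SVP to M06-2X/def2-TZVP//B3LYP-D3(BJ)/def2-SVP, in electronic energy in the gas phase, moves the barrier, counted from the minimum at the reactant end of the path, by 0.4 kcal/mol, which counts as about the same. The energy of the step is then a reaction energy of 46.0 kcal/mol in electronic energy between the minima at the two ends of the path at M06-2X/def2-TZVP//B3LYP-D3(BJ)/def2-SVP in the gas phase.

The last level returns a 69.8 kcal/mol barrier in electronic energy above the minimum at the reactant end of the path at ωB97M-V/def2-TZVP//B3LYP-D3(BJ)/def2-SVP in the gas phase. Against the level of the geometry, going from B3LYP-D3(BJ)/def2-SVP to ωB97M-V/def2-TZVP//B3LYP-D3(BJ)/def2-SVP, in electronic energy in the gas phase, lowers the barrier, counted from the minimum at the reactant end of the path, by 1.2 kcal/mol. For the two ends of the path the single points lead to a reaction energy of 46.5 kcal/mol in electronic energy between the minima at the two ends of the path at ωB97M-V/def2-TZVP//B3LYP-D3(BJ)/def2-SVP in the gas phase.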